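`C[C:2]([CH:6]=[CH2:1])=[CH2:9].CO/[CH:5]=[CH:3]/C#N`

The question is how the barrier of one ring closure changes when the group on C2 of the diene is varied, and which other computed quantity goes along with it.

On the dienophile `CO/[CH:5]=[CH:3]/C#N`, the reacting atom C5 bears the methoxy group and the reacting atom C3 bears the cyano group. On the diene `C[C:2]([CH:6]=[CH2:1])=[CH2:9]`, the reacting ends C1 and C9 carry hydrogen alone, C6 lies between C1 and C2, and C9 is joined directly to C2, which bears the methyl group. In the methyl member this pair reacts as `C[C:2]([CH:6]=[CH2:1])=[CH2:9].CO/[CH:5]=[CH:3]/C#N>>CO[C@@H:5]1[CH2:1][CH:6]=[C:2](C)[CH2:9][C@H:3]1C#N`. Two bonds form, C1-C5 and C9-C3, and the reacting atoms make up a ring of six atoms at the transition state. In the drawn product C6-C2 rises to a double bond, C1-C6 drops to a single bond, C2-C9 drops to a single bond and C5-C3 drops to a single bond.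

The dienophile stays the same in all six members, and only the group on C2 differs. The diene is `[CH2:1]=[CH:6][C:2](=[CH2:9])Br` in the bromo member, `[CH2:1]=[CH:6][C:2](=[CH2:9])C#N` in the cyano member, `[CH2:1]=[CH:6][C:2](=[CH2:9])C(F)(F)F` in the trifluoromethyl member, `[CH2:1]=[CH:6][C:2](=[CH2:9])Cl` in the chloro member and `[CH2:1]=[CH:6][C:2](=[CH2:9])F` in the fluoro member. C2 itself takes part in neither new bond; it lies one bond from C9 and two bonds from C1. As drawn, the members fall into two groups by the atom attached to C2. In the bromo, chloro and fluoro members that atom is a halogen. In the methyl, cyano and trifluoromethyl members it is a carbon.

From the structures alone, the forecaster reasoned that the diene would act as the nucleophile in this pairing. It reasoned that anything raising the filled orbital of the diene and enlarging its coefficient at C1 would lower the barrier. The forecaster reasoned that a methyl group would do exactly that (probably a mistake as to the coefficient, which a methyl on C2 enlarges at C9 rather than at C1) and would be small, so it expected the methyl member to have the lowest barrier. The forecaster judged that fluorine would pull through the sigma framework and give back through its lone pairs, and it expected that compensation to leave the fluoro member close behind methyl. The forecaster thought that chlorine and bromine would donate less well and that their inductive pull would be offset less, so it expected the chloro member above the fluoro member and the bromo member slightly above the chloro member. The forecaster thought that the larger bromine would also interfere with the forming C9-C3 bond. The forecaster argued that the cyano group would withdraw strongly by conjugation and would lower the filled orbital of the diene, so it expected a poor partner and a high place in the order. The trifluoromethyl group was thought to withdraw purely inductively and to offer no conjugative return. It was also thought to be larger than the cyano group, so the forecaster expected the trifluoromethyl member to have the highest barrier of all six.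

Unless something else is named, an energy here is an electronic energy at ωB97M-V/def2-TZVP on geometries from B3LYP-D3(BJ)/def2-SVP in the gas phase and a barrier is counted from the separated molecules. As for the six barriers, the blind forecast that the barriers would rise in the order the methyl member, the fluoro member, the chloro member, the bromo member, the cyano member and the trifluoromethyl member does not hold: in rising order of the barrier in electronic energy above the separated molecules at ωB97M-V/def2-TZVP//B3LYP-D3(BJ)/def2-SVP in the gas phase: the trifluoromethyl member, 23.8 kcal/mol, and the cyano member, 24.7 kcal/mol, about the same; the bromo member, 26.0 kcal/mol, and the chloro member, 26.2 kcal/mol, about the same; the fluoro member, 27.5 kcal/mol, and the methyl member, 27.8 kcal/mol, about the same. Across the members the calculation gives a range of 4.0 kcal/mol between the lowest and the highest value of the barrier in electronic energy above the separated molecules at ωB97M-V/def2-TZVP//B3LYP-D3(BJ)/def2-SVP in the gas phase in the series.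

For the quantities that come next, by bond order is meant the Wiberg bond order in the IAO basis, by charge the IAO charge, at B3LYP-D3(BJ)/def2-SVP. How far have the two new bonds come at the transition state? The transition state is early in all six members. The two forming bonds have made 39% of their change in bond order on average at the transition state of the methyl member, and the two forming bonds have made 37% of their change in bond order on average at the transition state of the cyano member.

How evenly do the two bonds change? The optimised structures carry a synchronicity of 0.92 at the transition state of the methyl member, a synchronicity of 0.94 at the transition state of the bromo member and a synchronicity of 0.81 at the transition state of the cyano member. The remaining three carry a synchronicity of 0.91 at the transition state of the trifluoromethyl member, a synchronicity of 0.94 at the transition state of the chloro member and a synchronicity of 0.99 at the transition state of the fluoro member. At the transition state of the fluoro member, C9-C3 and C1-C5 are about equally far along.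

Next comes the distance across one of the new bonds. The saddle points have C1-C5 measuring 2.15 Å at the transition state of the methyl member, C1-C5 measuring 2.28 Å at the transition state of the bromo member and C1-C5 measuring 2.39 Å at the transition state of the cyano member. The other three have C1-C5 measuring 2.31 Å at the transition state of the trifluoromethyl member, C1-C5 measuring 2.28 Å at the transition state of the chloro member and C1-C5 measuring 2.24 Å at the transition state of the fluoro member. Does this distance go along with the barrier?
Among the six members, in every pair that differs in both, the lower barrier in electronic energy above the separated molecules at ωB97M-V/def2-TZVP//B3LYP-D3(BJ)/def2-SVP in the gas phase goes with the longer C1-C5 distance at the transition state; in two further pairs the barrier differs though that distance does not.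

Now the charge on C9, the methylene end joined to C2. The saddle points show C9 with a charge of -0.24 e at the transition state of the methyl member, C9 with a charge of -0.24 e at the transition state of the bromo member and C9 with a charge of -0.21 e at the transition state of the cyano member. The other three show C9 with a charge of -0.23 e at the transition state of the trifluoromethyl member, C9 with a charge of -0.25 e at the transition state of the chloro member and C9 with a charge of -0.29 e at the transition state of the fluoro member. Does this charge go along with the barrier?
Among the six members, in every pair that differs in both, the lower barrier in electronic energy above the separated molecules at ωB97M-V/def2-TZVP//B3LYP-D3(BJ)/def2-SVP in the gas phase goes with the less negative charge on C9 at the transition state; in five further pairs the barrier differs though that charge does not.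

Last come the reaction energies of the six members. The calculation gives a reaction energy for the methyl member of -41.5 kcal/mol in electronic energy between the separate, relaxed molecules of the two sides at ωB97M-V/def2-TZVP//B3LYP-D3(BJ)/def2-SVP in the gas phase. Next stands a reaction energy for the bromo member of -42.0 kcal/mol in electronic energy between the separate, relaxed molecules of the two sides at ωB97M-V/def2-TZVP//B3LYP-D3(BJ)/def2-SVP in the gas phase. Then comes a reaction energy for the cyano member of -42.1 kcal/mol in electronic energy between the separate, relaxed molecules of the two sides at ωB97M-V/def2-TZVP//B3LYP-D3(BJ)/def2-SVP in the gas phase. The fourth value is a reaction energy for the trifluoromethyl member of -44.0 kcal/mol in electronic energy between the separate, relaxed molecules of the two sides at ωB97M-V/def2-TZVP//B3LYP-D3(BJ)/def2-SVP in the gas phase. Beside it stands a reaction energy for the chloro member of -41.8 kcal/mol in electronic energy between the separate, relaxed molecules of the two sides at ωB97M-V/def2-TZVP//B3LYP-D3(BJ)/def2-SVP in the gas phase. The sixth value is a reaction energy for the fluoro member of -40.7 kcal/mol in electronic energy between the separate, relaxed molecules of the two sides at ωB97M-V/def2-TZVP//B3LYP-D3(BJ)/def2-SVP in the gas phase. Does the reaction energy go along with the barrier?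
Among the six members, in every pair that differs in both, the lower barrier in electronic energy above the separated molecules at ωB97M-V/def2-TZVP//B3LYP-D3(BJ)/def2-SVP in the gas phase goes with the lower reaction energy between the separate, relaxed molecules of the two sides; in five further pairs the barrier differs though the reaction energy does not.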